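Which bonds change between the labelled atoms in the step `C[C:3](=[O:1])[N:9](C)[Si:5](C)(C)CC#N>>C/[C:3]([O:1][Si:5](C)(C)CC#N)=[N:9]\C`, and what barrier does the calculation give for it?

N9 carries three groups: a methyl group, the carbonyl carbon C3 and the silicon atom Si5. C3 bears a methyl group and the oxygen O1, to which it is double-bonded. Besides N9, Si5 bears two methyl groups and a cyanomethyl group. The step drawn here, read from left to right, is a 1,3-shift of a silyl group from nitrogen to oxygen.

The reactant is a neutral, open-chain amide with silicon on its nitrogen. O1, C3 and N9 form the amide unit, and Si5 stands three bonds from O1 through N9 and C3. In the step, Si5-N9 breaks and Si5-O1 forms. N9-C3 rises to a double bond. C3-O1 drops to a single bond. The product `C/[N:9]=[C:3](\C)[O:1][Si:5](C)(C)CC#N` is a silyl imidate: O1 now bears C3 and Si5, and N9 now bears its methyl group and C3.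

Barriers from the reactant at its lowest located minimum, in electronic energy, in the gas phase, on geometries optimised at B3LYP-D3(BJ)/def2-SVP. Between B3LYP-D3(BJ)/def2-SVP and B3LYP-D3(BJ)/def2-TZVP this step's barrier moves by -0.3 kcal/mol: from 15.6 kcal/mol to 15.3 kcal/mol. The class's own record, 185 steps computed alike: a median move of -0.5 kcal/mol, eight of ten from -0.9 kcal/mol to -0.2 kcal/mol: this step lies inside that span. Take the barrier at B3LYP-D3(BJ)/def2-SVP of a next step computed alike and add the median of its class; the barrier at B3LYP-D3(BJ)/def2-TZVP should lie within 0.4 kcal/mol of that: the sum lay that near in eight of ten or more of the steps counted. With nothing added this step's barriers at B3LYP-D3(BJ)/def2-SVP and at B3LYP-D3(BJ)/def2-TZVP lie 0.3 kcal/mol apart; once the median is added the distance is 0.2 kcal/mol (the sum: 15.1 kcal/mol): within the allowance. This step is itself among the 185 steps counted.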